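In `C[C:4]1=[C:1](c2cc(F)cc(F)c2)[C@H:5]2CC[C@@H:3]1[C:8]2=[O:9]>>C[C:4]1=[CH:3]CC[CH:5]=[C:1]1c1cc(F)cc(F)c1.[C-:8]#[O+:9]`, C5-C8 and C3-C8 have to be broken, and no pair of atoms that starts apart has to be joined. As drawn, from left to right, this step is a cheletropic loss of carbon monoxide from a cyclic ketone to a diene. On the left stands one molecule, a bridged bicyclic ketone. Its six-membered carbon ring is spanned across opposite corners by a single carbonyl carbon, and that ring also holds one carbon-carbon double bond and two neighbouring methylene groups. The carbonyl carbon is C8, with O9 as its oxygen. Its two ring partners are C5 and C3, each of which carries one hydrogen. C5 is bonded to C1 and C3 is bonded to C4, and C1 and C4 are the two ends of the ring double bond. C1 carries a phenyl ring with fluorine at both meta positions, and C4 carries a methyl group. On the right stand two molecules. One is carbon monoxide, made up of C8 and O9, joined by a triple bond where the ketone has a double bond. The other is a six-membered carbon ring with two conjugated double bonds. In that ring, C5-C1 rises to a double bond and C4-C3 rises to a double bond, while C1-C4 drops to a single bond. C1 and C4 are the inner carbons of the diene, and C5 and C3 are its outer ones. Reaction energies are differences between the separate, relaxed molecules of the two sides; the geometries come from B3LYP-D3(BJ)/def2-SVP and stay the same at both levels; all energies are electronic energies in the gas phase. For this step the calculation gives a reaction energy of 9.8 kcal/mol at B3LYP/def2-SVP and of 14.0 kcal/mol at B3LYP-D3(BJ)/def2-SVP; that is a shift of +4.2 kcal/mol. For this class (454 counted steps), the median shift is +3.7 kcal/mol, with eight of ten between +2.7 kcal/mol and +4.2 kcal/mol; among those counted, this step lies at the upper end of that span. With a further step of this class in hand, add 3.7 kcal/mol to its reaction energy at B3LYP/def2-SVP to estimate the one at B3LYP-D3(BJ)/def2-SVP, usually to within 1.0 kcal/mol (how far the span above reaches from its median); the margin tells how well the one level can stand in for the other in this class, not how accurate either is. On this step: 9.8 kcal/mol plus 3.7 kcal/mol gives 13.5 kcal/mol; at B3LYP-D3(BJ)/def2-SVP the calculation gives 14.0 kcal/mol; 0.5 kcal/mol apart, inside the margin.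

How often such an estimate holds was counted on some computed cases of the class; for further cases it may hold less often.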